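In the dipole `[CH:5]#[N+:9][S-:2]`, C5 bears one hydrogen and is bonded to N9, which carries the formal positive charge; N9 is bonded in turn to S2, which carries the formal negative charge. In `[CH:7]#[CH:3]`, C7 and C3 are joined by a triple bond and each bears one hydrogen. Neither partner holds any other group. Two bonds form, C5-C7 and S2-C3. The product `c1cnsc1` is a five-membered ring.

From these structures the forecaster reasoned that the sulfur lone pairs push the occupied frontier orbital of the dipole high, and it thought that the interaction with the empty orbital of the alkyne would be strong. The long carbon-sulfur contact should let bonding begin at large separation. The unactivated alkyne was thought to hold the barrier up. For the overall change, the forecaster argued that two pi bonds are traded for two new sigma bonds, but it mistook one of those pi bonds for a weak dipole bond to sulfur; as drawn, the pi bond that the dipole gives up belongs to the C5-N9 triple bond. The forecaster reasoned that the product ring brings stabilisation of its own. It judged the starting dipole to be a high-energy species, and it reasoned that this adds to the drive of the step.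

The level is ωB97M-V/def2-TZVP//B3LYP-D3(BJ)/def2-SVP in the gas phase and the energies are given in electronic energy, unless something else is named; a barrier is counted from the separated molecules. For the saddle point on the way to the ring, the calculation finds a barrier in electronic energy above the separated molecules at ωB97M-V/def2-TZVP//B3LYP-D3(BJ)/def2-SVP in the gas phase that comes to 9.7 kcal/mol. On that height, the blind forecast of 9.0 kcal/mol for the barrier in electronic energy above the separated molecules at ωB97M-V/def2-TZVP//B3LYP-D3(BJ)/def2-SVP in the gas phase lies 0.7 kcal/mol under the calculated value and counts as a hit. The two ends of the step are separated by a -91.6 kcal/mol reaction energy in electronic energy between the separate, relaxed molecules of the two sides at ωB97M-V/def2-TZVP//B3LYP-D3(BJ)/def2-SVP in the gas phase. Over the whole step, the blind forecast of -75.0 kcal/mol for the reaction energy in electronic energy between the separate, relaxed molecules of the two sides at ωB97M-V/def2-TZVP//B3LYP-D3(BJ)/def2-SVP in the gas phase lies 16.6 kcal/mol over the calculated value.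

How far does the barrier depend on the level of theory? Keeping the structures of the saddle point and of the minima on both sides as B3LYP-D3(BJ)/def2-SVP gave them, the barrier in electronic energy above the separated molecules in the gas phase is 5.6 kcal/mol at B3LYP-D3(BJ)/def2-SVP, 9.0 kcal/mol at B3LYP/6-31G(d), 7.1 kcal/mol at B3LYP-D3(BJ)/def2-TZVP, 9.0 kcal/mol at M06-2X/6-31G(d) and 9.7 kcal/mol at ωB97M-V/def2-TZVP. Taken one at a time, going from B3LYP-D3(BJ)/def2-SVP to B3LYP/6-31G(d)//B3LYP-D3(BJ)/def2-SVP, in electronic energy in the gas phase, raises the barrier, counted from the separated molecules, by 3.4 kcal/mol. Next, going from B3LYP-D3(BJ)/def2-SVP to M06-2X/6-31G(d)//B3LYP-D3(BJ)/def2-SVP, in electronic energy in the gas phase, raises the barrier, counted from the separated molecules, by 3.4 kcal/mol. Finally, going from B3LYP-D3(BJ)/def2-SVP to B3LYP-D3(BJ)/def2-TZVP//B3LYP-D3(BJ)/def2-SVP, in electronic energy in the gas phase, raises the barrier, counted from the separated molecules, by 1.5 kcal/mol.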